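Here is the problem as it is set. We have the step `N/N=[N+:2](/[O-:6])[CH3:9]>>N/N=[N:2]/[O:6][CH3:9]`, in which one molecule rearranges to one molecule. How high is the barrier, and what are the lengths of C9-N2 and C9-O6 at the transition state? On the convention: what follows is electronic energy at B3LYP-D3/TZVP in the gas phase wherever nothing else is named, with each barrier counted from the reactant as the data set optimised it on its own. Bond orders and charges are ours, at B3LYP-D3(BJ)/def2-SVP on the geometries of the RGD1 data set; the energies are that set's own, at B3LYP-D3/TZVP; the set assigned the saddle point to this reaction with a trained classifier, and it reports no path followed from it at a DFT level. The data set lists this step in the opposite direction: the side told here as the reactant is the one that it lists as the product, and the barrier told here is counted from the data set's own energies of the saddle point and of that side.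

Let us read the drawing together. In the reactant `N/N=[N+:2](/[O-:6])[CH3:9]`, the methyl carbon C9 is bonded to N2. N2 bears a formal positive charge, and its neighbour O6 bears a formal negative charge. N2 is also double-bonded to a further nitrogen, which holds the terminal amino group. In the product `N/N=[N:2]/[O:6][CH3:9]`, C9 is bonded to O6, and both formal charges are gone. The nitrogen-nitrogen double bond and the amino group are drawn alike on both sides.

Which bonds, then? C9-N2 breaks. C9-O6 forms. N2 and O6 are bonded to each other in reactant and product, so the three reacting atoms C9, N2 and O6 make a ring of three at the saddle point. We are looking at a shift of a methyl group from one atom to its direct neighbour.

What does one make of that from the structures alone? The forecaster reasoned that a saturated carbon bridging a nitrogen-oxygen bond should be intrinsically difficult. It reasoned that C9 would have to take on the look of a carbocation held between two electronegative atoms. The forecaster thought that the bridged bond would leave the methyl group little room. The forecaster argued that the amino group could feed some electron density through to N2, and that the loss of charge separation should help the product. Even with these helps the barrier was expected to be large.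

On the geometry, the forecaster pictured both partial bonds as stretched beyond normal lengths but not broken. It reasoned that migration onto the more electronegative atom should give a somewhat product-like saddle point, so that the new bond would be slightly the shorter of the two.

Now to the height of the saddle point. For this methyl shift the calculation gives a barrier in electronic energy at B3LYP-D3/TZVP in the gas phase (above the reactant as the data set optimised it on its own) that comes to 63.2 kcal/mol. On the barrier: the blind forecast of 48.0 kcal/mol for the barrier in electronic energy at B3LYP-D3/TZVP in the gas phase (above the reactant as the data set optimised it on its own) was 15.2 kcal/mol too low.

What about the two sides against each other? The calculation gives a reaction energy of -9.1 kcal/mol in electronic energy at B3LYP-D3/TZVP in the gas phase (between the molecules of the two sides, each as the data set optimised it on its own). For the way back, from the methoxy compound, it gives a reverse barrier of 72.3 kcal/mol in electronic energy at B3LYP-D3/TZVP in the gas phase (above the product as the data set optimised it on its own).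

Next we ask for the shape of the three-membered ring. The saddle point shows lengths of 1.84 Å for C9-N2 and 1.95 Å for C9-O6 at the transition state. On the breaking bond: the forecast of 1.98 Å for C9-N2 was 0.14 Å too long, which counts as a hit. On the forming bond: the forecast of 1.94 Å for C9-O6 was 0.01 Å too short, which counts as a hit. But the guess that the new bond would be the shorter of the two did not hold: C9-O6 is the longer.

How much bonding is there in those two contacts? A word on the measure we use: the bond orders are of Wiberg's kind, in the IAO basis and the charges are IAO charges, at B3LYP-D3(BJ)/def2-SVP on the data set's geometries. At the saddle point we find C9-N2 with a bond order of 0.48 at the transition state and C9-O6 with a bond order of 0.37. The third side of the ring is O6-N2 with a bond order of 1.17. On how much each has changed: C9-N2 stands at 49% of its change in bond order, and C9-O6 stands at 34% of its change in bond order. On their mean: the two forming and breaking bonds have made 41% of their change in bond order on average, and the transition state is central. That is earlier than the somewhat product-like saddle point that the forecaster expected.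

Last, where does the charge sit on the three ring atoms? The calculation gives C9 with a charge of -0.18 e at the transition state, N2 with a charge of 0.09 e and O6 with a charge of -0.42 e.

The answer: a barrier of 63.2 kcal/mol in electronic energy at B3LYP-D3/TZVP in the gas phase (above the reactant as the data set optimised it on its own); C9-N2 at 1.84 Å and C9-O6 at 1.95 Å at the transition state.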